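`[OH+]=C(/[CH:9]=[CH:1]/F)/[CH:5]=[CH:8]/C(F)(F)F`

A fluorine atom on C1 and a trifluoromethyl group on C8 mark the two outer ends of the cation in this reaction: `[OH+]=C(/[CH:9]=[CH:1]/F)/[CH:5]=[CH:8]/C(F)(F)F>>OC1=[CH:5][C@@H:8](C(F)(F)F)[C@H:1](F)[CH+:9]1`. The step drawn here, read from left to right, is a Nazarov cyclisation.

What is the reacting molecule? It is a cation with the formal positive charge on oxygen: a carbonyl group protonated at that oxygen, whose unlabelled carbonyl carbon carries two alkenyl arms. One arm starts at C9, which is bonded to the carbonyl carbon and carries one hydrogen, and runs by a double bond to C1, which carries hydrogen and fluorine. The other arm starts at C5, also bonded to the carbonyl carbon and carrying one hydrogen, and runs by a double bond to C8, which carries hydrogen and the trifluoromethyl group.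

Which atoms join? The two outer ends, C1 and C8, stand four bonds apart along the chain through the carbonyl carbon. C1-C8 forms, and it is the one new bond of the step. No bond breaks.

What becomes of the two double bonds of the arms? C1-C9 drops to a single bond, and C5-C8 drops to a single bond.

What is new in the product? It holds a ring of five carbons. In that ring, C1 bears its fluorine and C8 its trifluoromethyl group, each now a stereocentre with one hydrogen. The oxygen is a neutral hydroxyl group on the ring carbon that is double-bonded to C5, and the formal positive charge stands on C9.

Counted from the reactant at its lowest located minimum: electronic energies, gas phase, geometries from B3LYP-D3(BJ)/def2-SVP throughout. The barrier of this step: 24.6 kcal/mol at B3LYP-D3(BJ)/def2-SVP; 22.1 kcal/mol at ωB97M-V/def2-TZVP; the move, -2.5 kcal/mol. For that change the class's median is -1.2 kcal/mol over 130 steps computed alike; eight of ten lie between -3.5 kcal/mol and +0.6 kcal/mol; this step lies inside that span. In eight of ten or more of these steps the class's median, added to the barrier at B3LYP-D3(BJ)/def2-SVP, gave the barrier at ωB97M-V/def2-TZVP to within 2.3 kcal/mol: on a next step of the class computed alike allow for that much. For this step too the sum came within the allowance: 23.4 kcal/mol, 1.3 kcal/mol from its barrier at ωB97M-V/def2-TZVP; taken as it is, the barrier at B3LYP-D3(BJ)/def2-SVP misses that at ωB97M-V/def2-TZVP by 2.5 kcal/mol; this step is itself among the 130 steps counted.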